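Read off the drawing, an amide group, a methylene group and two hydroxyl groups sit on or next to the reacting atoms of `N[C:3](=O)[CH2:9]/[C:2](O)=[CH:6]/O>>N[C:3](=O)[C:2]1(O)[CH:6](O)[CH2:9]1`. A class means here the same pattern of bonds that form, break or change their order, between the same elements; its members are steps of two public data sets, computed anew.

What is the reactant? It is an open chain of four carbons, an enediol with an amide group at one end. C2 and C6 share a carbon-carbon double bond, and each of them carries one hydroxyl group. C6 carries one hydrogen besides. C2 carries the methylene carbon C9 as its third neighbour. C9 in turn carries the amide carbon C3, which holds the carbonyl oxygen and the amino group.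

Which atoms react? All four carbons of the chain take part: C2, C3, C6 and C9. The bonds that change touch neither the oxygens nor the nitrogen, and every hydrogen stays on the atom that carries it in the reactant.

Which bonds change? Two bonds form, one breaks, and one double bond becomes a single bond. C9-C3 breaks and C3-C2 forms, so the amide group passes from C9 to C2. C9-C6 forms between the methylene carbon and the other end of the double bond. C2-C6 drops to a single bond. All four changes belong to a single step, and at its saddle point the reacting atoms form a ring of four atoms.

What is new in the product? The product is a cyclopropane, with a three-membered ring of C2, C6 and C9. C2 now bears a hydroxyl group and the amide group, C6 a hydroxyl group and a hydrogen, and C9 two hydrogens.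

Gas phase, electronic energies, barriers from the minimum at the reactant end of the path; the geometries come from B3LYP-D3(BJ)/def2-SVP. This step's barrier reads 75.4 kcal/mol at M06-2X/def2-TZVP and 75.7 kcal/mol at ωB97M-V/def2-TZVP, a move by +0.3 kcal/mol. Over 256 steps of the class, computed alike, that change has a median of +0.8 kcal/mol; its middle eight tenths run from -0.4 kcal/mol to +2.1 kcal/mol: this step lies inside that span. A next step of this class computed alike: its barrier at M06-2X/def2-TZVP plus the class's median, give or take 1.3 kcal/mol, is what to expect at ωB97M-V/def2-TZVP: it held in eight of ten or more of these steps. This step's own sum, 76.2 kcal/mol, misses its barrier at ωB97M-V/def2-TZVP by 0.5 kcal/mol: within the allowance; with nothing added the two barriers lie 0.3 kcal/mol apart; this step is itself among the 256 steps counted.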